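Take this reaction, `Br[C:9]([CH:5]=[CH2:3])=[CH2:1].C[C:6]1=[CH:2]CCC1=O>>C[C@@:6]12C(=O)CC[C@@H:2]1[CH2:1][C:9](Br)=[CH:5][CH2:3]2`, and name the bonds that have to be made and broken, label by label. The step drawn here, read from left to right, is a Diels-Alder reaction. What forms? Two new bonds, C3-C6 and C1-C2. What breaks? As drawn, you find no bond cut outright, and the remaining changes are changes of bond order. C3-C5 drops to a single bond. C9-C1 drops to a single bond as well, and so does C6-C2. C5-C9 rises to a double bond.

Now the molecules. What is the diene? It is a chain of four carbons: the methylene end C3 is double-bonded to C5, C5 is joined to C9, and C9 is double-bonded to the second methylene end, C1. Where is the substituent? The bromine stands on C9, an inner carbon of the diene, while C5 carries a hydrogen. The partner is a ketone in a five-membered ring, with one carbon-carbon double bond in that ring, C6-C2. C6 carries a methyl group and is joined to the carbonyl carbon. C2 carries a hydrogen and is joined to a ring methylene group. Which end meets which carbon? C3 meets the methyl-bearing C6, and C1 meets C2. At the saddle point, the reacting atoms C3, C5, C9, C1, C2 and C6 form a ring of six atoms, and the transition state is exo.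

What is new in the product? A six-membered ring now shares the C6-C2 edge with the five-membered ketone ring. Its one double bond is C5-C9, with the bromine still on C9. C6 now bears the methyl group, the carbonyl carbon, C2 and C3, and C2 bears its hydrogen, a ring methylene group, C6 and C1.

The geometries come from B3LYP-D3(BJ)/def2-SVP; the barriers, electronic energies in the gas phase, count from the separated molecules. From M06-2X/def2-TZVP to ωB97M-V/def2-TZVP this step's barrier goes from 21.2 kcal/mol to 21.8 kcal/mol: by +0.6 kcal/mol. The 3,831 steps of its class computed alike show +0.7 kcal/mol in the median for that change, eight of ten between -0.2 kcal/mol and +1.2 kcal/mol: this step lies inside that span. What to allow for on a next step of this class computed alike: 0.9 kcal/mol around the barrier at M06-2X/def2-TZVP with the class's median added, as in eight of ten or more of these steps. Tried on this step: 21.9 kcal/mol expected, 21.8 kcal/mol found at ωB97M-V/def2-TZVP: off by 0.1 kcal/mol, inside the allowance.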